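Question: starting from the drawn structures, how does the rearrangement `Clc1ccc([C:3]([O:6][CH2:4][CH:2]=[CH2:8])=[CH2:1])cc1>>Clc1ccc([C:3](=[O:6])[CH2:1][CH2:8][CH:2]=[CH2:4])cc1` run along its boat-shaped path, and how high is its barrier?

The reactant `[CH2:8]=[CH:2][CH2:4][O:6][C:3](=[CH2:1])c1ccc(Cl)cc1` is an ether. On one side of O6 stands C3, which carries the chlorophenyl ring and is doubly bonded to the methylene end C1. On the other side of O6 stands the methylene carbon C4, joined to C2, which is doubly bonded to the methylene end C8. The chlorine sits on the aryl ring opposite the carbon that is attached to C3, and it is part of none of the changing bonds. In the product `[CH2:4]=[CH:2][CH2:8][CH2:1][C:3](=[O:6])c1ccc(Cl)cc1` the oxygen belongs to a ketone next to the same aryl ring. The drawn structures show what has to happen. C1-C8 forms. O6-C4 breaks. C3-O6 rises to a double bond, and so does C4-C2. C1-C3 drops to a single bond, and so does C2-C8. At the transition state the six reacting atoms C1, C3, O6, C4, C2 and C8 make up a ring, and its shape is a boat.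

What would one say from the structures alone? The forecaster reasoned that the boat arrangement would cost extra energy against a staggered one. It reasoned that the aryl group on C3 should give some of this back by delocalising the character that C3 would take on as the carbon-oxygen bond lengthens. The forecaster judged that the chlorine would disturb this help only weakly, and it guessed the barrier by weighing the two effects against each other. The forecaster thought that the carbon-oxygen bond should be stretched while the new carbon-carbon bond would still be long, so it expected O6-C4 to change before C1-C8. The forecaster pictured one saddle point at which both changes would be in progress, so it expected a central transition state. It also expected a single stage with no intermediate on the way.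

Now the path itself, from the reactant end to the product end. For the conventions, the level is B3LYP-D3(BJ)/def2-SVP in the gas phase and the energies are given in electronic energy, unless something else is named; a barrier is counted from the minimum at the reactant end of the path. In addition, by bond order is meant the Wiberg bond order in the IAO basis, by charge the IAO charge.

The place to begin is the start of the stretch, with an eye on the gap between the two methylene ends and on the ether bond: 4% into the stretch of the path in which the bonds change, the electronic energy at B3LYP-D3(BJ)/def2-SVP in the gas phase stands at 14.4 kcal/mol above the minimum at the reactant end of the path; C1-C8 is 2.73 Å long (bond order 0.04), O6-C4 is 1.50 Å long (0.86).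

The next thing to ask is where the top of the path lies. In the calculation, the transition state lies at 41% of the stretch of the path in which the bonds change. The climb to that point amounts to a barrier of 27.5 kcal/mol in electronic energy above the minimum at the reactant end of the path at B3LYP-D3(BJ)/def2-SVP in the gas phase. A single-point energy on the same geometry yields a barrier of 33.0 kcal/mol in electronic energy above the minimum at the reactant end of the path at ωB97M-V/def2-TZVP//B3LYP-D3(BJ)/def2-SVP in the gas phase. On the height of the climb, the blind forecast of 29.0 kcal/mol for the barrier in electronic energy above the minimum at the reactant end of the path at B3LYP-D3(BJ)/def2-SVP in the gas phase came out 1.5 kcal/mol too high, which counts as a hit. The blind forecast that the transition state would be central holds: judged by how far the bond changes have come, the transition state is central.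

Beyond the top, the same two distances are the ones to watch, now close to the product end: 97% into the stretch of the path in which the bonds change, the electronic energy at B3LYP-D3(BJ)/def2-SVP in the gas phase stands at 2.1 kcal/mol below the minimum at the reactant end of the path; C1-C8 is 1.68 Å long (bond order 0.91), O6-C4 is 2.41 Å long (0.03).

Two questions about the course of the path remain. As to its shape, the blind forecast that the path would run in one stage holds: along the path the bonds change in one stage. Concerning the sequence of the two bonds, the forecast that O6-C4 would change before C1-C8 along the path stays open: the calculation does not settle it.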